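Start at the reactant end of the path, before any bond has started to change. What sits there is one open chain with a cyclopropyl ring on it, `C/[CH:6]=[CH:8]/[CH:2]=[CH:7]\[C:1](C1CC1)=[C:4]=O`, and what sits at the other end is a cyclic ketone, `C[C@@H:6]1[CH:8]=[CH:2][CH:7]=[C:1](C2CC2)[C:4]1=O`. The step drawn here, read from left to right, is a six-electron ring closure of a dienylketene to a cyclohexa-2,4-dienone.

I read the chain the way I read any substrate on a route sheet, group by group, starting at the ketene end. C4 carries the oxygen and is double-bonded to C1. C1 carries the cyclopropyl ring and is joined by a single bond to C7. C7 is double-bonded to C2, C2 is singly bonded to C8, and C8 is double-bonded to C6. C6 is the end of the chain: it carries a methyl group and one hydrogen. C7, C2 and C8 each carry one hydrogen and nothing else. So the two carbons that have to meet are C4, which has no hydrogen and sits next to the cyclopropyl-bearing C1, and C6, which has the methyl group on it.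

Now compare the two drawings. One new bond appears: C4-C6 forms. The new carbocycle has six members: C4, C1, C7, C2, C8 and C6. Nothing breaks as drawn, and no atom leaves or arrives. The rest is a reshuffle of double bonds around the ring. C4-C1 drops to a single bond, C7-C2 drops to a single bond, and C8-C6 drops to a single bond. C1-C7 rises to a double bond, and C2-C8 rises to a double bond. Counting carbon-carbon double bonds, the chain has three and the ring has two. The carbon-oxygen double bond on C4 is drawn double on both sides, so C4 ends up as the ketone carbon of the ring. C6 ends up with four single bonds: to C4, to C8, to its methyl group and to its hydrogen, and the product drawing gives it a defined configuration. The cyclopropyl ring stays on C1, drawn unchanged. In the product, C1 and C6 are the two ring neighbours of the ketone carbon, so the cyclopropyl ring and the methyl group stand on the carbons either side of C4.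

At B3LYP-D3(BJ)/def2-SVP in the gas phase: electronic energies, counted from the minimum at the reactant end of the path; a bond's progress is the share made of its change in Wiberg bond order between the path's two ends. The step has a barrier of 5.8 kcal/mol and a reaction energy of -30.5 kcal/mol. The saddle point has C4-C6 at 2.23 Å (bond order 0.26). There the forming bond has come 26% of its way; in its class, 176 steps computed alike, the median is 26% and eight of ten lie between 24% and 29%: this step lies inside that span. Cut in two at their median reaction energy, -29.4 kcal/mol, these steps part so: the more downhill half has its saddle points at a median of 25%, the other half at 28%: in this class the bonds have come less far at the saddle points of the more downhill steps; this step is of the more downhill half. Beside two other classes computed alike, from the most downhill on, each with its median reaction energy and the median of how far the bonds have come at its saddle points: an uncatalysed four-centre hydrosilylation of a carbonyl group, 44 steps: -36.5 kcal/mol, 42%; this step's class, 176 steps: -29.4 kcal/mol, 26%; a ring opening of an aziridine to an azomethine ylide, 51 steps: -1.2 kcal/mol, 58%. Within 3 points of the median of this step's class: there lie eight of ten or more of its steps, and so much a next step of the class has to allow for; less far the more downhill that next step is. At the more reliable ωB97M-V/def2-TZVP the median reaction energy for the ring opening of an aziridine to an azomethine ylide would be about +7 kcal/mol in place of -1.2 kcal/mol, so over half of the steps counted for it are uphill, not downhill.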